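Let us begin with the groups you can see on the reacting atoms of this step: `[cH:4]1[cH:2][n:11][n:5][cH:8][n:1]1.C/[CH:6]=[CH:9]/CO>>C[C@H:6]1[C@@H:8]2[N:5]=[N:11][C@@H:2]([CH:4]=[N:1]2)[C@@H:9]1CO`. The ring on the left has six members, three of them nitrogen. C8 stands between N5 and N1, while C2 stands between N11 and C4, and each of these two carbons carries one hydrogen. On the other partner, C6 carries the methyl group and C9 carries the hydroxymethyl group, and a double bond joins the two. Which bonds must form? C2-C9 forms and C8-C6 forms, and a new ring closes across the old one. C9-C6 drops to a single bond, N11-N5 rises to a double bond and C4-N1 rises to a double bond.

As drawn, from left to right, this step is a Diels-Alder reaction of an azine with an alkene or allene.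

What should you expect from the structures alone? The forecaster reasoned that disturbing the electron-poor ring and pyramidalizing the alkene would cost a good deal. It thought that a methyl group and a hydroxymethyl group would activate the alkene only weakly. The forecaster concluded that these costs would show in the barrier, and it guessed a figure for that barrier.

And which bond should move first? The forecaster mistakenly judged that two flanking nitrogens would make C8 the most electrophilic ring carbon, which in this triazine is C4. It expected the difference between the ring carbons to matter most, and it expected C8-C6 to change before C2-C9. Both bonds should still belong to one saddle with no intermediate, so the path should run in one stage. The forecaster argued that two new carbon-carbon bonds would be set against the disturbed ring, and it expected a central transition state.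

Now take the path from the reactant end. Unless something else is named, an energy here is an electronic energy at B3LYP-D3(BJ)/def2-SVP in the gas phase and a barrier is counted from the complex of the two partners. The bond orders are of Wiberg's kind, in the IAO basis and the charges are IAO charges.

Keep your eye on C2-C9 and C8-C6: once 2% of the stretch of the path in which the bonds change lies behind, the electronic energy at B3LYP-D3(BJ)/def2-SVP in the gas phase has come to 9.5 kcal/mol above the complex of the two partners; C2-C9 measures 2.66 Å (bond order 0.05), C8-C6 measures 2.66 Å (0.05). Go on along the path and stay with C2-C9 and C8-C6: once 49% of that stretch lies behind, the energy has come to 22.6 kcal/mol; C2-C9 measures 2.18 Å (bond order 0.35), C8-C6 measures 2.20 Å (0.33).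

The point at 49% of that stretch is not the path's end: its energy stands 30.2 kcal/mol above the minimum at the product end of the path. The step has a reaction energy that comes to -7.6 kcal/mol in electronic energy between the minima at the two ends of the path at B3LYP-D3(BJ)/def2-SVP in the gas phase.

Where does the transition state lie? The transition state lies at 53% of the stretch of the path in which the bonds change.

How high is the climb to it? The calculation gives a 24.7 kcal/mol barrier in electronic energy above the complex of the two partners at ωB97M-V/def2-TZVP//B3LYP-D3(BJ)/def2-SVP in the gas phase. Next to it stands a 22.8 kcal/mol barrier in electronic energy above the complex of the two partners at B3LYP-D3(BJ)/def2-SVP in the gas phase. The blind forecast of 27.0 kcal/mol for the barrier in electronic energy above the complex of the two partners at B3LYP-D3(BJ)/def2-SVP in the gas phase turned out 4.2 kcal/mol too high.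

Do C2-C9 and C8-C6 change together or one after the other? The blind forecast that C8-C6 would change before C2-C9 along the path does not hold: along the path C2-C9 and C8-C6 change together.

The forecast that the path would run in one stage holds: the path has a single stage.

As for the position of the transition state, the blind forecast that the transition state would be central holds: early or late is judged here by the bond orders: on average the two forming bonds have come 42% of their way at the transition state (early under 40%, late over 60%), which makes it central; the place on the way, in per cent of the stretch, is a second measure. For steps of this kind the more reliable ωB97M-V/def2-TZVP puts the reaction energy about 6 kcal/mol lower than B3LYP-D3(BJ)/def2-SVP does, which would make it about -14 kcal/mol for this step.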